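A: On seeing `[H]/N=[C:8](/N/[C:2](C)=[CH:4]/C)[CH:5]=O>>[H]/N=[C:8]1/N[C:2]1(C)[CH:4](C)[CH:5]=O`, the forecaster thought of a formyl migration joined to a ring closure. The drawing alone gives the bookkeeping. C8-C5 breaks, C5-C4 forms, C8-C2 forms, and C2-C4 drops to a single bond. The product `[H]/N=[C:8]1/N[C:2]1(C)[CH:4](C)[CH:5]=O` holds a three-membered ring made of C8, C2 and the nitrogen between them.

B: And the four reacting carbons form a ring of four atoms at the saddle point. What did the forecaster make of the two sides?

A: The forecaster reasoned that the open reactant enjoys delocalization over its imine, amine nitrogen, alkene and aldehyde. It reasoned that the product gives this up and carries a small ring besides. The product should therefore lie above the reactant in energy, in the forecaster's view.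

B: How did that feed into the barrier?

A: The forecaster argued that the nitrogen lone pair could support C8 while the formyl group departs, and that the aldehyde oxygen could take up some charge. Even so, the forecaster held that a bond to the formyl carbon is given up with no new conjugation in return. It expected a high barrier on those grounds.

B: And the look of the transition state?

A: The forecaster inferred from the energy-costing direction that the transition state should resemble the product. It expected C5-C4 to be the shorter of the two contacts to the formyl carbon and C8-C5 to be stretched beyond it.

B: Then the geometry.

A: The calculation gives C8-C2 at 1.91 Å and C5-C4 at 1.65 Å and C8-C5 at 1.94 Å at the transition state.

B: What do bond orders mean in this case?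

A: For the definitions, the bond orders are of Wiberg's kind, in the IAO basis and the charges are IAO charges, at B3LYP-D3(BJ)/def2-SVP on the data set's geometries. The calculation gives these shares: C5-C4 has made 77% of its change in bond order at the transition state, C8-C5 has made 52% of its change in bond order, and C8-C2 has made 30% of its change in bond order.

B: What of the alkene bond?

A: The calculation gives C2-C4 with a bond order of 1.09. Over the three bonds that form or break, on average the three forming and breaking bonds stand at 53% of their change in bond order.

B: Now the energies. Under which convention?

A: Throughout, energies are given in electronic energy at B3LYP-D3/TZVP in the gas phase, unless something else is named, and a barrier is counted from the reactant as the data set optimised it on its own. The energies are the RGD1 data set's own, at B3LYP-D3/TZVP; the set assigned the saddle point to this reaction with a trained classifier and reports no path followed from it at a DFT level; bond orders and charges are ours, at B3LYP-D3(BJ)/def2-SVP on the data set's geometries. The calculation gives a 76.4 kcal/mol barrier in electronic energy at B3LYP-D3/TZVP in the gas phase (above the reactant as the data set optimised it on its own).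

B: And between the two sides?

A: The calculation gives a reaction energy of 27.3 kcal/mol in electronic energy at B3LYP-D3/TZVP in the gas phase (between the molecules of the two sides, each as the data set optimised it on its own). For the way back it gives a reverse barrier of 49.1 kcal/mol in electronic energy at B3LYP-D3/TZVP in the gas phase (above the product as the data set optimised it on its own).

B: Take the guesses one at a time. The height?

A: On the height, the blind forecast of 45.0 kcal/mol for the barrier in electronic energy at B3LYP-D3/TZVP in the gas phase (above the reactant as the data set optimised it on its own) came out 31.4 kcal/mol too low.

B: The character of the saddle point?

A: On its position, the blind forecast that the transition state would be late does not hold: the transition state is central.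

B: The forming bond to the formyl carbon?

A: On that length, the blind forecast of 2.05 Å for C5-C4 at the transition state came out 0.40 Å too long.

B: And the breaking one?

A: On that length, the forecast of 2.15 Å for C8-C5 came out 0.21 Å too long.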